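`CC(=O)[CH:9]=[N+:3]=[N-:6].C1CC1[C:1]#[CH:8]>>CC(=O)[C@@H:9]1[N:3]=[N:6][C:1](C2CC2)=[CH:8]1`

`CN(C)C(=O)[CH:9]=[N+:3]=[N-:6].C1CC1[C:1]#[CH:8]>>CN(C)C(=O)[C@H:9]1[N:3]=[N:6][C:1](C2CC2)=[CH:8]1`

The two reactions shown share their class: either one, taken from left to right as drawn, is a 1,3-dipolar cycloaddition of a diazo compound to an alkyne.

The single change between the two structures is the group on C9: an acetyl group in the acetyl member, a dimethylcarbamoyl group in the dimethylcarbamoyl member. The carbonyl carbon of this group carries a methyl group in the acetyl member and a dimethylamino group in the dimethylcarbamoyl member. On the left-hand side of each reaction stand two separate molecules. One is a diazo compound, in which C9 carries the varied group and one hydrogen and is doubly bonded to N3, itself doubly bonded to N6, with a positive formal charge on N3 and a negative one on N6. The other is an alkyne, whose C1 bears a cyclopropyl group and whose C8 bears hydrogen. On the right-hand side stands one molecule, with a five-membered ring of C9, N3, N6, C1 and C8 and no formal charges. Two bonds form in both reactions: C9-C8 and N6-C1. No atom pair loses its bond: C9-N3 drops to a single bond, and C8-C1 is triple on the left-hand side and double on the right-hand side. The varied group sits directly on C9, one of the atoms of the new C9-C8 bond, on both sides of each reaction.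

Reactants and products keep the structures optimised at B3LYP-D3(BJ)/def2-SVP, at whichever level their energy is computed; which member has the lower, that is the more negative, reaction energy is said only for differences above 1.0 kcal/mol; one definition serves both members: right-hand side less left-hand side, taken between the separate, relaxed molecules of the two sides; gas phase and electronic energy are common to the four reaction energies.

At B3LYP-D3(BJ)/def2-SVP the acetyl member shows a reaction energy of -46.3 kcal/mol, the dimethylcarbamoyl member one of -49.3 kcal/mol; the dimethylcarbamoyl member's reaction energy is the lower of the two, by 3.0 kcal/mol.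

Taken at B3LYP-D3(BJ)/def2-TZVP, the reaction energy is -40.4 kcal/mol in the acetyl member's case and -43.1 kcal/mol in the dimethylcarbamoyl member's: the dimethylcarbamoyl member is lower in reaction energy by 2.7 kcal/mol.

Run the dimethylcarbamoyl member's reaction forwards and the acetyl member's backwards, on paper: the energy of that exchange is the dimethylcarbamoyl member's reaction energy less the acetyl member's.

Between B3LYP-D3(BJ)/def2-SVP and B3LYP-D3(BJ)/def2-TZVP the shifts in reaction energy are +5.9 kcal/mol for the acetyl member, +6.2 kcal/mol for the dimethylcarbamoyl member; with its sign, the difference is -3.0 kcal/mol before and -2.7 kcal/mol after the change, 0.3 kcal/mol apart.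

For 566 counted pairs from 491 reactions of the class, the median shift of a reaction energy is 5.3 kcal/mol in size, the median change of a difference 0.6 kcal/mol; eight in ten differences change by 1.2 kcal/mol or less; a lower member can be named at B3LYP-D3(BJ)/def2-SVP in 448 pairs: at B3LYP-D3(BJ)/def2-TZVP the same member is lower in 390, the other in 3, and the call is too close in 55; this pair is one of the pairs counted for the class.

On a further pair from this class, the difference at B3LYP-D3(BJ)/def2-TZVP can be put equal to the one at B3LYP-D3(BJ)/def2-SVP, a rule that is off by 1.2 kcal/mol or less eight times out of ten; the ranking is kept in 390 of 448 ranked pairs; one reaction energy alone shifts by 5.3 kcal/mol in the median, at least double the 0.6 kcal/mol of a difference; the counts compare one setting with the other and give no verdict on either level.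

Carried over unchanged, this pair's difference would be off by 0.3 kcal/mol, within the 1.2 kcal/mol allowed; the ranking is the same both times: the dimethylcarbamoyl member lies lower at B3LYP-D3(BJ)/def2-SVP and at B3LYP-D3(BJ)/def2-TZVP.

How often such an estimate holds was counted on some computed cases of the class; for further cases it may hold less often.

B3LYP-D3(BJ)/def2-TZVP puts the reaction energies too high: on the same geometries ωB97M-V/def2-TZVP gives -49.1 kcal/mol for the acetyl member and -50.5 kcal/mol for the dimethylcarbamoyl member.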